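The groups on and next to the reacting atoms can be read off the drawing of `CC[C:7](=[CH2:6])[CH:4]=[O:1].C1C[CH:9]=[CH:8]1>>CC[C:7]1=[CH:4][O:1][C@@H:9]2CC[C@@H:8]2[CH2:6]1`.

As drawn, from left to right, this step is a hetero-Diels-Alder reaction of a heterodiene with an alkene.

What are the two molecules on the left? The heterodiene `[CH2:6]=[C:7]([CH:4]=[O:1])CC` is an unsaturated aldehyde, and its four reacting atoms run as a chain from the methylene end C6 through C7 and C4 to the oxygen O1. An ethyl group sits on C7, and C4 is the aldehyde carbon with its one hydrogen. The alkene `[CH:9]1=[CH:8]CC1` is cyclobutene, and its double bond C8-C9 lies in a four-membered ring.

What stands on the right? There is one molecule, `CC[C:7]1=[CH:4][O:1][C@@H:9]2CC[C@@H:8]2[CH2:6]1`: a six-membered ring that holds one oxygen, fused along C8-C9 to a four-membered ring. C8 and C9 are the two carbons that the rings share, and both are drawn as stereocentres.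

Which bonds are new on the product side? C6-C8 forms between the methylene end and one alkene carbon, and O1-C9 forms between the oxygen and the other alkene carbon.

Which bonds of the left side are gone as drawn? C6-C7 drops to a single bond, C4-O1 drops to a single bond, and C8-C9 drops to a single bond. C7-C4 rises to a double bond, and that double bond carries the ethyl group at C7.

Everything here is at B3LYP-D3(BJ)/def2-SVP in the gas phase, the geometries and harmonic frequencies too; each reaction energy is the difference between the separate, relaxed molecules of the two sides: what the product side has, less what the reactant side has; throughout this class two molecules become one. This step has an electronic reaction energy of -34.5 kcal/mol; with zero-point energy it stands at -29.2 kcal/mol: a correction of +5.3 kcal/mol. The correction is a change in zero-point energy, the energy that every vibration keeps even at absolute zero: two molecules end as one, so free motion has turned into further vibrations, and the product side holds more zero-point energy. For the 22,029 computed steps of whatever class in which two molecules become one, the largest with 28 non-hydrogen atoms, the correction has a median of +4.5 kcal/mol, and four in five lie between +3.4 kcal/mol and +5.6 kcal/mol; where no class is known, add 4.5 kcal/mol to the electronic reaction energy and keep a margin of 1.1 kcal/mol. That count is mostly of cycloadditions, though, and a whole class of any kind can lie outside its margin. Counting this class alone, 174 steps give a median correction of +5.3 kcal/mol, four in five between +4.9 kcal/mol and +6.0 kcal/mol; this step lies inside that range. The reaction energy with zero-point energy of a further step of this class is estimated by its electronic reaction energy plus 5.3 kcal/mol, the margin being 0.7 kcal/mol (how far that range reaches from its median); neither margin says how accurate a reaction energy is at this level: each measures the spread of the correction. On this step, by the count of molecules alone, -34.5 kcal/mol plus 4.5 kcal/mol gives -30.0 kcal/mol, 0.8 kcal/mol from the computed -29.2 kcal/mol: inside the count's margin of 1.1 kcal/mol. With the class's median, -34.5 kcal/mol plus 5.3 kcal/mol, the estimate for this step, -29.2 kcal/mol, meets the computed value to the tenth; of the two the class's rule lands nearer.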